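Start with the groups at the reacting atoms of this step, as drawn: `[H]/[N:3]=[C:5](\C)[CH2:8][CH:2](NN)[CH3:6]>>C[C:5]([NH2:3])=[CH2:8].NN[CH:2]=[CH2:6]`. What do you have on the left? An open chain of five carbons, with an imine in it and a hydrazinyl group on it. What sits on C5? A methyl group, the methylene carbon C8, and the imine nitrogen N3, double-bonded to C5 and carrying one hydrogen of its own. What sits on C2? The hydrazinyl group, joined through one of its two nitrogens, one hydrogen, the same C8, and C6, a methyl carbon at the end of the chain. H6 is one of the three hydrogens on C6. C8 carries two hydrogens and links C5 to C2. That is the step you will follow here, and it has a class. By its class are meant the steps of two public data sets, computed anew, that share its pattern of bonds formed, broken and changed in order between the same elements. Now, which bonds change? C8-C2 breaks, and the one molecule becomes two. H6 leaves C6 for N3: H6-C6 breaks and N3-H6 forms. And the bonds in between? C5-N3 drops to a single bond, C5-C8 rises to a double bond, and C2-C6 rises to a double bond. What is new on the right? In the enamine `[CH2:8]=[C:5](C)[NH2:3]`, N3 is an amino nitrogen with two hydrogens, and C8 is a methylene end. In `[CH2:6]=[CH:2]NN`, C2 bears the hydrazinyl group and one hydrogen, and C6 is a methylene end. Where do these atoms stand at the saddle point? The reacting atoms N3, C5, C8, C2, C6 and H6 form a ring of six atoms there. Barriers from the minimum at the reactant end of the path, in electronic energy, in the gas phase, on geometries optimised at B3LYP-D3(BJ)/def2-SVP. Between B3LYP/def2-SVP and B3LYP-D3(BJ)/def2-SVP this step's barrier moves by -0.6 kcal/mol: from 44.8 kcal/mol to 44.2 kcal/mol. That move has a median of -0.8 kcal/mol in its class (41 steps computed alike) and runs from -1.3 kcal/mol to -0.3 kcal/mol in eight of ten: this step lies inside that span. The barrier at B3LYP/def2-SVP with the class's median added came within 0.5 kcal/mol of the barrier at B3LYP-D3(BJ)/def2-SVP in eight of ten or more of these steps: allow for as much on a next step of the class. For this step too the sum came within the allowance: 44.0 kcal/mol, 0.2 kcal/mol from its barrier at B3LYP-D3(BJ)/def2-SVP; with nothing added the two barriers lie 0.6 kcal/mol apart; this step is itself among the 41 steps counted. B3LYP-D3(BJ)/def2-SVP puts this step's barrier too low: on the same geometries ωB97M-V/def2-TZVP gives 52.3 kcal/mol.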